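`O=c1o[cH:9][cH:5][cH:2][cH:3]1.N#Cc1cccc([CH:4]=[CH2:1])c1`

One group separates the two reactions. The alkene carbon C4 carries a 3-cyanophenyl group in `C=Cc1cccc(C#N)c1` and a cyclopropyl group in `C=CC1CC1`, and the partner in both cases is `O=c1o[cH:9][cH:5][cH:2][cH:3]1`. The reaction of the 3-cyanophenyl member is drawn as `O=c1o[cH:9][cH:5][cH:2][cH:3]1.N#Cc1cccc([CH:4]=[CH2:1])c1>>N#Cc1cccc([C@H:4]2[C@@H:3]3C(=O)O[C@@H:9]([CH:5]=[CH:2]3)[CH2:1]2)c1`, and that of the cyclopropyl member as `O=c1o[cH:9][cH:5][cH:2][cH:3]1.C1CC1[CH:4]=[CH2:1]>>O=C1O[C@@H:9]2[CH:5]=[CH:2][C@H:3]1[C@@H:4](C1CC1)[CH2:1]2`. In both drawings two bonds form, C3-C4 and C9-C1. On the ring partner, C3 stands next to the carbonyl carbon and C9 next to the ring oxygen. The varied group sits directly on C4, an atom that gains a bond, while C1 is the methylene end of the alkene and is joined to C4. What does this one exchange do to the barrier? Does it touch the bond at the substituted carbon alone, or the bond at the methylene end as well? Where does the step end in each case?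

Here the level is ωB97M-V/def2-TZVP//B3LYP-D3(BJ)/def2-SVP in the gas phase, energies are told in electronic energy and a barrier is measured from the separated molecules, save where something else is named. In the calculation, from the cyclopropyl member to the 3-cyanophenyl member the barrier in electronic energy above the separated molecules at ωB97M-V/def2-TZVP//B3LYP-D3(BJ)/def2-SVP in the gas phase goes down by 2.5 kcal/mol, from 20.4 kcal/mol to 17.9 kcal/mol. A second pair of barriers stands beside it: the barrier in electronic energy above the separated molecules at B3LYP-D3(BJ)/def2-SVP in the gas phase for the 3-cyanophenyl member, 13.4 kcal/mol, is lower than that for the cyclopropyl member, 16.4 kcal/mol.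

Now the two transition states, one bond at a time. For what comes next, charges are IAO charges and bond orders are Wiberg bond orders in the IAO basis, at B3LYP-D3(BJ)/def2-SVP. C3-C4 ends on the carbon that bears the group, and it is the bond to inspect at the outset. Between the two optimised structures, C3-C4 at the transition state of the 3-cyanophenyl member, 2.46 Å, is longer than that bond at the transition state of the cyclopropyl member, 2.36 Å. Then comes the bond at the methylene end. For this bond, C9-C1 at the transition state of the cyclopropyl member, 2.08 Å, is longer than that bond at the transition state of the 3-cyanophenyl member, 2.00 Å. The two bonds of one structure can also be set side by side. C9-C1 at the transition state of the cyclopropyl member, 2.08 Å, is shorter than C3-C4, 2.36 Å, and C9-C1 at the transition state of the 3-cyanophenyl member, 2.00 Å, is shorter than C3-C4, 2.46 Å. As for progress, at the transition state of the 3-cyanophenyl member, C9-C1 is further along than C3-C4. How far has the whole step come at that point? The transition state is early in both members.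

What charge does the substituted carbon carry? The calculation places -0.12 e on C4 at the transition state of the 3-cyanophenyl member, beside -0.10 e on C4 at the transition state of the cyclopropyl member. For the remaining reacting carbons, the two members are about the same in the charge on C3, the charge on C9 and the charge on C1, all at the transition state.

Where does the step end? The reaction energy in electronic energy between the separate, relaxed molecules of the two sides at ωB97M-V/def2-TZVP//B3LYP-D3(BJ)/def2-SVP in the gas phase for the cyclopropyl member, -30.7 kcal/mol, is lower than that for the 3-cyanophenyl member, -29.0 kcal/mol.

And how does the C3-C4 distance at the transition state stand beside the barrier?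

In this pair the lower barrier in electronic energy above the separated molecules at ωB97M-V/def2-TZVP//B3LYP-D3(BJ)/def2-SVP in the gas phase goes with the longer C3-C4 distance at the transition state.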